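`O=[C:8]1[O:1][CH2:6][C@H:4]1c1ccccn1`

Which bonds have to be made and broken between C4, C6, O1 and C8 in `O=[C:8]1[O:1][CH2:6][C@H:4]1c1ccccn1>>O=[C:8]=[O:1].c1ccc([CH:4]=[CH2:6])nc1`?

As drawn, from left to right, this step is a loss of carbon dioxide from a beta-lactone ([2+2] cycloreversion to an alkene).

What is the reactant? It is one molecule built on a four-membered ring of C8, O1, C6 and C4. C8 is the carbonyl carbon of the lactone: it bears a doubly bonded oxygen outside the ring and a single bond to the ring oxygen O1. O1 is joined on its other side to C6, a methylene carbon. C6 is joined to C4, and C4 is bonded to C8, which completes the ring.

What sits on the reacting atoms? C4 bears one hydrogen and a pyridine ring, attached through the ring carbon next to the ring nitrogen. C4 is the one stereocentre of the reactant, drawn with a defined configuration. C6 carries its two hydrogens and nothing else beyond its ring bonds. The atoms of the pyridine ring carry no labels, and none of its bonds stands among those that change.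

Which bonds break? There are two, C4-C8 and C6-O1. They share no atom, so the ring comes apart into two fragments, one holding C8 and O1, the other holding C4 and C6.

Which bonds are made? No pair of atoms that stands apart in the reactant is joined in the products. The two remaining ring bonds change their order: C4-C6 rises to a double bond, and O1-C8 rises to a double bond.

What is new in the products? C8 now bears two double bonds to oxygen, one of them to O1, in carbon dioxide. In the vinylpyridine, C4 now bears a double bond to C6, which has become a methylene end.

In this class one molecule passes through the saddle point; level, geometries and harmonic frequencies: B3LYP-D3(BJ)/def2-SVP; an ideal gas, 298.15 K, 1 atm; barriers count from the reactant at its lowest located minimum.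

A Gibbs free energy of activation adds to the electronic barrier the changes in zero-point energy, thermal enthalpy and, times minus the temperature, entropy.

36.6 kcal/mol in electronic energy, 33.8 kcal/mol in free energy: a correction of -2.8 kcal/mol.

By itself the entropy term is -0.5 kcal/mol: on one molecule's way to the saddle point, translation and nearly all rotation stay as they were.

Over 170 counted reactions of the class: a median of -2.9 kcal/mol, -3.4 kcal/mol to -2.3 kcal/mol for four in five; here it lies inside that range.

Taking 2.9 kcal/mol off the electronic barrier of each of these reactions gave the one in free energy to within 0.6 kcal/mol in at least four cases in five: the margin to keep.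

What the median correction gives here, 33.7 kcal/mol, misses the computed 33.8 kcal/mol by 0.1 kcal/mol: inside the margin.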